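`Br[C:5]#[N+:7][O-:8].[CH2:1]=[S:6]>>Br[C:5]1=[N:7][O:8][CH2:1][S:6]1`

`[CH:5]#[N+:7][O-:8].[CH2:1]=[S:6]>>[CH:5]1=[N:7][O:8][CH2:1][S:6]1`

Taken from left to right as drawn, the one reaction is a 1,3-dipolar cycloaddition of a nitrile oxide to a thiocarbonyl group and so is the other.

In both the bromo member and the hydrogen member, the partner on the left-hand side is the same thiocarbonyl molecule, with methylene carbon C1 double-bonded to sulfur S6. Beside it stands the nitrile oxide, an open chain of C5, N7 and O8, with a triple bond C5-N7, a positive formal charge on N7 and a negative one on O8. The right-hand side of each reaction is one uncharged molecule, a five-membered ring of C5, N7, O8, C1 and S6. Two bonds are new there: C5-S6 and O8-C1. S6-C1 drops to a single bond, and C5-N7, triple on the left, is a double bond in the ring. The one group that is changed is the substituent on C5: a bromine atom in the bromo member, a hydrogen atom in the hydrogen member. On both sides it sits directly on C5, an atom whose bonds change.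

Neither kind of energy has structures of its own: structures and harmonic frequencies are those of B3LYP-D3(BJ)/def2-SVP; for both members the reaction energy is taken between the separate, relaxed molecules of the two sides, right-hand side less left-hand side; a difference of 1.0 kcal/mol or less is too close to call; above that, the lower reaction energy is the more negative or less positive one; neither the level nor the medium changes: each number is a reaction energy at B3LYP-D3(BJ)/def2-SVP in the gas phase; zero-point correction means adding, for each molecule, the energy that its harmonic vibrations keep at absolute zero.

For the reaction energy in electronic energy the calculation returns -48.1 kcal/mol for the bromo member and -43.0 kcal/mol for the hydrogen member; the two differ by 5.1 kcal/mol, with the bromo member the lower.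

Taken in the zero-point-corrected energy, the reaction energy is -44.1 kcal/mol in the bromo member's case and -37.7 kcal/mol in the hydrogen member's: a difference of 6.4 kcal/mol, and the bromo member lies lower.

On paper, the hydrogen member's reaction forwards and the bromo member's backwards add up to an exchange, whose energy is the hydrogen member's reaction energy less the bromo member's.

As the kind of energy changes, the bromo member's reaction energy shifts by +4.0 kcal/mol, the hydrogen member's by +5.3 kcal/mol; that takes the difference from +5.1 kcal/mol to +6.4 kcal/mol: a change of 1.3 kcal/mol.

In this class, where 83 pairs of 59 reactions are counted, the median shift of a reaction energy is 3.6 kcal/mol in size, the median change of a difference 0.8 kcal/mol; eight in ten differences change by 1.2 kcal/mol or less; a lower member is named in electronic energy in 55 pairs; in the zero-point-corrected energy that member stays lower in 52, gives way in none, and the call is too close in 3; this pair is part of that count.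

For one more pair from the class, the difference in electronic energy is kept as the estimate in the zero-point-corrected energy, with 1.2 kcal/mol either way covering eight cases out of ten; in 52 of the 55 ranked pairs the lower member stays the same; one reaction energy alone shifts by 3.6 kcal/mol in the median, at least double the 0.8 kcal/mol of a difference; what is measured is the change of the kind of energy, not the error of the harmonic treatment.

Carried over unchanged, this pair's difference would be off by 1.3 kcal/mol, outside the 1.2 kcal/mol allowed; and the bromo member keeps the lower reaction energy from electronic energy to the zero-point-corrected energy.

How often such an estimate holds was counted on some computed cases of the class; for further cases it may hold less often.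

On the same geometries the more reliable ωB97M-V/def2-TZVP gives electronic reaction energies of -56.3 kcal/mol for the bromo member and -49.9 kcal/mol for the hydrogen member.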